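Read the structures first: `c1([N+](=O)[O-])ccc(cc1)CN1C(=O)N(c2ccccc2)[C@@]2(C1=O)C[C@H](CC)[N:9](Cc1ccccc1)[C@H](CC)C2.[CH2:2]([Br:7])C=C>>C=C[CH2:2][N@+:9]1(Cc2ccccc2)[C@H](CC)C[C@@]2(C[C@@H]1CC)C(=O)N(Cc1ccc([N+](=O)[O-])cc1)C(=O)N2c1ccccc1.[Br-:7]`. The nitrogen N9 sits in a six-membered ring and carries a benzyl group, and each ring carbon next to it carries an ethyl group. In the allyl bromide, C2 carries the bromine Br7 and a vinyl group. In the product N9 has four carbon neighbours and a formal positive charge, and bromide stands apart as an anion. N9-C2 forms and C2-Br7 breaks. In kind, the step is a halide displacement at carbon by a tertiary amine.

How high is the barrier for this step? Which kind of energy does that number belong to, and from where is it counted? Here, numbers mean gas-phase electronic energy, measured from the separated molecules, except where stated. A neural network potential named OrbMol v2 supplied both geometries and energies. The calculation returns a 32.4 kcal/mol barrier in electronic energy above the isolated molecules for this step. A single initial conformer stands behind the barrier.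

Now the kind of energy, with free energy set beside the bare electronic energy. The treatment of low modes after Grimme places the entropy of each vibration between that of a harmonic oscillator and that of a free rotor, the softer the vibration the closer to the rotor, while zero-point energy and enthalpy stay harmonic. Free energy (Grimme's treatment of low modes, 298 K, 1 atm) instead of electronic energy lifts the barrier measured from the isolated molecules by 17.4 kcal/mol. The same saddle point carries a 49.8 kcal/mol barrier in free energy above the separate molecules.

What about the zero? The two partners can be taken as separated molecules or as the pair they form. From the partners' complex the electronic barrier is 6.3 kcal/mol higher than from the isolated molecules. For that pair the computation finds a 38.7 kcal/mol barrier in electronic energy above the complex of the two partners. The free-energy figure for that pair is a 42.6 kcal/mol barrier in free energy above the complex of the two partners. The potential aims to copy ωB97M-V with def2-TZVPD.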